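Let us start with what we can draw. The dipole is `[CH2:6]=[N+:4]1CCC(=O)[N-:3]1`, with its carbon end C6 on N4 and its anionic nitrogen N3 beside N4 in the ring. The two alkenes are `C/[CH:8]=[CH:5]\CC#N` and `C/[CH:8]=[CH:5]\OC(F)(F)F`. In each, C8 carries a methyl group and C5 carries the group that varies. That group is cyanomethyl in the one, joined through a methylene carbon, and trifluoromethoxy in the other, joined through oxygen. The change sits directly on an atom that gains a bond. Here is the step for the cyanomethyl member: `O=C1CC[N+:4](=[CH2:6])[N-:3]1.C/[CH:8]=[CH:5]\CC#N>>C[C@@H:8]1[N:3]2C(=O)CC[N:4]2[CH2:6][C@@H:5]1CC#N`. And here it is for the trifluoromethoxy member: `O=C1CC[N+:4](=[CH2:6])[N-:3]1.C/[CH:8]=[CH:5]\OC(F)(F)F>>C[C@@H:8]1[N:3]2C(=O)CC[N:4]2[CH2:6][C@@H:5]1OC(F)(F)F`. In each, C6-C5 forms and N3-C8 forms, C6-N4 drops to a single bond and C5-C8 drops to a single bond, and a new ring closes through N3, N4, C6, C5 and C8.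

What might the group on C5 do to this step? The forecaster pictured N3 as the nucleophilic end of the dipole and C6 as the electrophilic end. The forecaster reasoned that the cyano group would act only inductively through the methylene carbon. It expected this to lower the alkene orbitals and to help the main orbital interaction. The oxygen on C5 was thought to donate into the double bond and to make C8 the nucleophilic end of the alkene. The forecaster argued that this polarity would be mismatched, since N3 would have to bond to C8. It expected the three fluorines to weaken that donation and to compensate only in part. The forecaster concluded that the cyanomethyl member would have the lower barrier. It guessed the size of the gap as well.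

Now the barriers. Here the level is ωB97M-V/def2-TZVP//B3LYP-D3(BJ)/def2-SVP in the gas phase, energies are told in electronic energy and a barrier is measured from the separated molecules, save where something else is named. The blind forecast that the cyanomethyl member would have the lower barrier holds: the barrier in electronic energy above the separated molecules at ωB97M-V/def2-TZVP//B3LYP-D3(BJ)/def2-SVP in the gas phase for the trifluoromethoxy member, 10.2 kcal/mol, is higher than that for the cyanomethyl member, 7.2 kcal/mol. Going from the cyanomethyl group to the trifluoromethoxy group on C5, the barrier in electronic energy above the separated molecules at ωB97M-V/def2-TZVP//B3LYP-D3(BJ)/def2-SVP in the gas phase of the trifluoromethoxy member lies 3.0 kcal/mol above that of the cyanomethyl member. On the size of that gap, the blind forecast of 2.0 kcal/mol for the gap by which the cyanomethyl member would lie below the other, both barriers taken in electronic energy above the separated molecules at ωB97M-V/def2-TZVP//B3LYP-D3(BJ)/def2-SVP in the gas phase, came out 1.0 kcal/mol too small, which counts as a hit.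

Next we stand at the two saddle points. The bond orders are of Wiberg's kind, in the IAO basis and the charges are IAO charges, at B3LYP-D3(BJ)/def2-SVP. The transition state is early in both members. We ask about C6-C5, the new bond on the carbon that carries the group. Then comes N3-C8 at the other end of the alkene. The two members are about the same in the C6-C5 distance, the N3-C8 distance, the charge on C6, the charge on N3 and the charge on C8, all at the transition state. The one atom still to look at is C5. The charge on C5 at the transition state of the cyanomethyl member, -0.18 e, is more negative than that at the transition state of the trifluoromethoxy member, -0.02 e.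

Where does each step end? The reaction energy in electronic energy between the separate, relaxed molecules of the two sides at ωB97M-V/def2-TZVP//B3LYP-D3(BJ)/def2-SVP in the gas phase for the trifluoromethoxy member, -44.6 kcal/mol, is higher than that for the cyanomethyl member, -47.3 kcal/mol.

One further pair of barriers goes on the board. The barrier in electronic energy above the separated molecules at B3LYP-D3(BJ)/def2-SVP in the gas phase for the trifluoromethoxy member, 5.3 kcal/mol, is higher than that for the cyanomethyl member, 2.4 kcal/mol.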